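`c1ccc([C@@H:8]2[CH:1]=[CH:5][CH2:4][N:7]=[N:2]2)nc1`

A: C8 carries the pyridine ring, joined through the ring carbon next to the pyridine nitrogen, and one hydrogen. It is bonded to N2 on one side and to C1 on the other. C4, on the other side of the nitrogen pair, is a methylene carbon bonded to N7 and C5. The reactant, `c1ccc([C@@H:8]2[CH:1]=[CH:5][CH2:4][N:7]=[N:2]2)nc1`, is a six-membered ring.

B: What sits on the remaining ring carbons?

A: C1 and C5 each carry one hydrogen. C1 is bonded to C8, and C5 to C4.

B: And which ring bonds are drawn double?

A: C1-C5 is drawn double, and so is N7-N2. The other ring bonds are drawn single.

B: What has to happen to reach `C=C/C=C\c1ccccn1` and `N#N`?

A: Two bonds break, C8-N2 and C4-N7, and the nitrogen pair leaves as dinitrogen, with N7-N2 as its triple bond. C8-C1 rises to a double bond, C5-C4 rises to a double bond, and C1-C5 drops to a single bond. The pyridine ring then stands on C8 at one end of a diene, and C4 is the methylene carbon at the other end.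

B: Six bonds change, then. The open questions: where on the path does the transition state lie, how high is it, do the two breaking bonds change together or one after the other, and does the path pass through an intermediate?

A: We need energies and bond orders for those. What follows is electronic energy at B3LYP-D3(BJ)/def2-SVP in the gas phase wherever nothing else is named, with each barrier counted from the minimum at the reactant end of the path. By bond order is meant the Wiberg bond order in the IAO basis.

B: Where is the transition state?

A: In the calculation, the transition state comes at 31% of the stretch of the path in which the bonds change.

B: What do C8-N2 and C4-N7 look like at the top of the climb, and where does the energy stand?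

A: On the computed path, 31% into the stretch of the path in which the bonds change, the electronic energy at B3LYP-D3(BJ)/def2-SVP in the gas phase stands at 8.6 kcal/mol above the minimum at the reactant end of the path; C8-N2 is 2.00 Å long (bond order 0.48), C4-N7 is 1.67 Å long (0.71).

B: How high is the climb, counted as a barrier?

A: The calculation gives a barrier in electronic energy above the minimum at the reactant end of the path at B3LYP-D3(BJ)/def2-SVP in the gas phase that comes to 8.6 kcal/mol. Right beside it stands a barrier in electronic energy above the minimum at the reactant end of the path at ωB97M-V/def2-TZVP//B3LYP-D3(BJ)/def2-SVP in the gas phase that comes to 14.4 kcal/mol.

B: And what is the position of the transition state along the reaction?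

A: Judged by how far the bond changes have come, the transition state is early.

B: Now the two breaking bonds over the whole stretch. Do they change together, or one after the other?

A: C8-N2 reaches half of its change at 33% of the stretch of the path in which the bonds change. For the other breaking bond, C4-N7 reaches half of its change at 45% of that stretch.

B: Past the transition state, what becomes of the two links to the nitrogen pair, and where does the energy stand?

A: Next on the path, 74% into the stretch of the path in which the bonds change, the electronic energy at B3LYP-D3(BJ)/def2-SVP in the gas phase stands at 10.3 kcal/mol below the minimum at the reactant end of the path; C8-N2 is 2.35 Å long (bond order 0.11), C4-N7 is 2.18 Å long (0.16).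

B: That leaves the last question. Does anything lie between the reactant and the products, such as an intermediate with a second barrier?

A: Computed from end to end, the path has a single stage.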